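How large is the barrier? I turn to the drawing. `[Rh+2:5]<-1<-2<-3<-4(<-[c]5([c]4(C)[c]3([c]2(C)[c-]51C)C)C)([O:2]C(C)=[O:3])<-[n:1]1c(cccc1)-c1nc(-c2cc(cc(c2)C#N)F)o[cH:4]1>>[Rh+2:5]<-1<-2<-3<-45(<-[n:1]6ccccc6-c6[c:4]5oc(n6)-c5cc(cc(c5)F)C#N)(<-[O:2]=C(C)[OH:3])<-[c]5(C)[c]1(C)[c]2([c-]3(C)[c]54C)C` What happens here is a metalation of an aromatic carbon by rhodium, with the proton passed to a bound carboxylate. A word on my numbers. Both energies and geometries were computed with a neural network potential named OrbMol v2. I start at the metal. The ligands on Rh5 at the start include pentamethylcyclopentadienyl and acetate. Acetate holds Rh5 through O2 alone, and O3 stands free. A pyridine ring holds Rh5 through N1. Its neighbouring carbon carries an oxazole ring, and C4 of that ring carries H4. At the start C4 is within reach of Rh5, a contact that is not drawn. By the drawing, Rh5-C4 and H4-O3 form, and C4-H4 breaks. The complex is a cation with one charge, treated without a counterion. Opening the carboxylate chelate comes before this step and is not in the barrier.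

The forecaster had the kind of step, the drawing and a short note on the start, and no number. It reasoned that the ring methyl groups made the cyclopentadienyl ligand a strong donor, while the overall positive charge kept the metal electrophilic. It took the pyridine nitrogen as an anchor that already placed C4 against Rh5, and it saw O3 free to reach H4 through a six-membered arrangement, in one concerted, base-assisted step with the metal acting as a Lewis acid. It judged the hydrogen on C4 relatively acidic, next to the ring oxygen and helped by the electron-poor cyano-fluoroaryl group at the far side of the oxazole, and with the pre-association cost already paid it looked for a modest barrier. It pictured a fairly typical saddle point, perhaps slightly early, with the bond from Rh5 to C4 almost formed and the bond from C4 to H4 stretched. For the end it weighed a strong metal–heteroaryl bond in a five-membered chelate against the strain of the two linked rings and the weaker hold of a neutral acid on the metal, and it settled on mild exothermicity.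

OrbMol v2 imitates ωB97M-V/def2-TZVPD, and a small network taught at this level on similar steps corrected the electronic energies. Energies next. Values are gas-phase electronic energy, counted from the starting minimum. The step passes through a saddle point 7.9 kcal/mol above the start. One initial conformer stands behind the barrier. The guess for the barrier, 10.0 kcal/mol, ended up 2.1 kcal/mol too high. Electronic energies contain no zero-point energy, while a hydrogen moves in this step. Counted from the start, the final form is 5.5 kcal/mol lower. For the end minus the start the forecast was -4.0 kcal/mol, 1.5 kcal/mol too high. The end form faces 13.4 kcal/mol for the reverse step.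

Now the atoms. Rh5-C4 is 2.53 Å before the step, 2.21 Å at the saddle point and 2.01 Å after the step. For Rh5-C4 in the transition structure the guess stood at 2.20 Å, 0.01 Å too short. Before the step C4-H4 is 1.08 Å, at the transition state 1.32 Å. On C4-H4 in the transition structure the forecaster offered 1.31 Å, which is 0.01 Å too short. The transfer comes next. H4-O3 runs from 1.29 Å in the transition structure to 0.98 Å after the step. At the transition state the angle C4-H4-O3 comes to 175°. The acid stays on Rh5 through O2. At the saddle point Rh5-O2 comes to 2.09 Å; it is 2.06 Å before the step and 2.17 Å after the step. After the step, a five-membered ring holds Rh5, N1 and C4. At the transition state the angle N1-Rh5-C4 is 78°, after the step 77°. The angle O2-Rh5-C4 is 95° at the transition state. I stop at this one step. Only this step of the cycle was computed.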